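What could a forecaster see here, and what stayed hidden? Every number of the calculation stayed hidden: energies, lengths, charges. It could see the structures and the bonds that change. The step as drawn is `COC(=O)[N-:4]/[N+:8](C)=[N:5]/C.N#C[C:2](C#N)=[CH2:7]>>COC(=O)[N:4]1[N:8](C)[N:5](C)[C:2](C#N)(C#N)[CH2:7]1`. As drawn, from left to right, this step is a 1,3-dipolar cycloaddition of an azimine to an alkene. Partner A is `C/[N:5]=[N+:8](\C)[N-:4]C(=O)OC`, which bears N4, N5 and N8, and partner B is `[CH2:7]=[C:2](C#N)C#N`, which bears C2 and C7.

Start with what the drawing itself shows. In partner A, N4 bears the ester group and the formal negative charge. N8 bears the formal positive charge and a methyl group. N5 bears the other methyl group and is joined to N8 by the double bond. In partner B, C2 bears both cyano groups, and C7 is the methylene end, joined to C2 by the double bond. As drawn, N5-C2 and N4-C7 form, while N5-N8 and C2-C7 each drop to a single bond. The product as drawn holds a five-membered ring of three nitrogens and two carbons.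

From here on, anything said about the path is an inference, and a sceptic should mark it as one. The forecaster reasoned that the anionic N4 would be the nucleophilic end of the dipole and would attack C7, the unsubstituted end of the alkene. It expected the resulting negative charge to sit on C2, held by the two cyano groups. The forecaster reasoned that the neutral N5 would be slow to bond to the doubly substituted C2. The forecaster pictured a saddle point with N4-C7 fairly short and N5-C2 still long. The forecaster argued that the partners were polarised in complementary ways and that the frontier-orbital gap would be small. It expected a low barrier from that, with the ester group on N4 tempering the attack only modestly. The forecaster judged that forming the two bonds would be exothermic enough to make the transition state early.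

Each of those claims needs a number before it can be trusted. What are the actual distances at the saddle point? The optimised structure has an N4-C7 distance of 1.93 Å at the transition state. The forecast of 2.05 Å for N4-C7 came out 0.12 Å too long, which counts as a hit. The other contact stands at an N5-C2 distance of 2.62 Å. The forecast of 2.55 Å for N5-C2 came out 0.07 Å too short, which counts as a hit.

A distance alone says nothing about how far a bond has come, so a reference is needed. The finished ring supplies one, with an N4-C7 distance of 1.46 Å at the product end of the path and an N5-C2 distance of 1.48 Å. A second measure is the bond order. The charges are IAO charges and the bond orders are of Wiberg's kind, in the IAO basis, at B3LYP-D3(BJ)/def2-SVP. The saddle point carries N4-C7 with a bond order of 0.47 at the transition state and N5-C2 with a bond order of 0.12. And the two bonds inside the partners? There the values are N5-N8 with a bond order of 1.54 and C2-C7 with a bond order of 1.36. How much of the journey does that represent? N4-C7 has made 42% of its change in bond order, and N5-C2 has made 10% of its change in bond order. On average the two forming bonds stand at 26% of their change in bond order. The blind forecast that the transition state would be early holds: the saddle point is early.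

Is there an intermediate to look for? The path runs in two stages through a single transition state, with no minimum between them. Along the path N4-C7 changes before N5-C2.

How much charge has crossed between the partners by then? Partner A has given up 0.24 e of charge at the transition state, and partner B has taken up 0.24 e of charge at the transition state.

Energies remain, and they need a stated convention. The level is ωB97M-V/def2-TZVP//B3LYP-D3(BJ)/def2-SVP in the gas phase and the energies are given in electronic energy, unless something else is named; a barrier is counted from the separated molecules. Which frontier pairing is the narrow one? Here the gap from the HOMO of partner B to the LUMO of partner A at B3LYP-D3(BJ)/def2-SVP, 6.6 eV, is larger than the gap from the HOMO of partner A to the LUMO of partner B at B3LYP-D3(BJ)/def2-SVP, 3.5 eV. What does each partner pay to reach its shape at the saddle point? The answer is that the electronic distortion energy of partner A at B3LYP-D3(BJ)/def2-SVP in the gas phase, 2.8 kcal/mol, is smaller than that of partner B, 7.6 kcal/mol. Set against those costs is an electronic interaction energy of -22.7 kcal/mol between the two distorted partners at the transition state at B3LYP-D3(BJ)/def2-SVP in the gas phase. For the whole step the calculation has a reaction energy in electronic energy between the separate, relaxed molecules of the two sides at ωB97M-V/def2-TZVP//B3LYP-D3(BJ)/def2-SVP in the gas phase that comes to -41.8 kcal/mol.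

How high, then, is the saddle point? That depends on the starting point. Counted from the complex, the figure is a 4.9 kcal/mol barrier in electronic energy above the complex of the two partners at ωB97M-V/def2-TZVP//B3LYP-D3(BJ)/def2-SVP in the gas phase. Counted from the separated molecules, it is a -6.0 kcal/mol barrier in electronic energy above the separated molecules at ωB97M-V/def2-TZVP//B3LYP-D3(BJ)/def2-SVP in the gas phase. The blind forecast of 9.0 kcal/mol for the barrier in electronic energy above the separated molecules at ωB97M-V/def2-TZVP//B3LYP-D3(BJ)/def2-SVP in the gas phase came out 15.0 kcal/mol too high.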